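`CC[O:5][C:6]1(COC(=O)OC)[N:7]=[N:2]1`

Two groups sit on the ring carbon C6 of the reactant in `CC[O:5][C:6]1(COC(=O)OC)[N:7]=[N:2]1>>CC[O:5][C:6]COC(=O)OC.[N:7]#[N:2]`: an ethoxy group, attached through O5, and a methylene carbon that carries a methyl carbonate through its oxygen. As drawn, from left to right, this step is a loss of dinitrogen from a diazirine to a carbene.

On the left stands one molecule, `CCOC1(COC(=O)OC)N=N1`, whose ring has three members: one carbon and two nitrogens, with a double bond between the nitrogens. Each nitrogen is bonded to the ring carbon and to the other nitrogen and carries nothing else. The ring carbon bears no hydrogen. The carbonate carbon holds a doubly bonded oxygen, a methoxy group and the oxygen that links it to the methylene carbon.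

On the right stand two separate molecules: the carbene `CC[O:5][C:6]COC(=O)OC` and dinitrogen `[N:7]#[N:2]`. C6-N7 and C6-N2 break, and the ring is gone with them. The product side has no bond between atoms that were unbonded on the left. N7 and N2 stay bonded to one another, drawn double on the left and triple on the right. In the carbene, C6 is bonded to two atoms, O5 and the methylene carbon.

Electronic energies in the gas phase are used throughout; by reaction energy is meant the difference between the separate, relaxed molecules of the two sides; one set of geometries, optimised at B3LYP-D3(BJ)/def2-SVP, serves both levels. The reaction energy of this step is 3.6 kcal/mol at B3LYP-D3(BJ)/def2-SVP, -3.9 kcal/mol at B3LYP-D3(BJ)/def2-TZVP; the shift is -7.5 kcal/mol; the reaction energy's sign turns between the two levels. For this class (106 counted steps), shifts run from -8.5 kcal/mol to -7.2 kcal/mol in eight cases of ten, with a median of -7.9 kcal/mol; this step is among those counted and lies inside that span. With a further step of this class in hand, take 7.9 kcal/mol off the value at B3LYP-D3(BJ)/def2-SVP, and the result estimates that step's reaction energy at B3LYP-D3(BJ)/def2-TZVP, allowing 0.7 kcal/mol, as far as that span reaches from the median; the margin is on the shift between the two levels alone, not on how accurate either level is. Applied to this step, the rule turns 3.6 kcal/mol into -4.3 kcal/mol (less 7.9 kcal/mol); the calculation at B3LYP-D3(BJ)/def2-TZVP has -3.9 kcal/mol, a gap of 0.4 kcal/mol, inside the margin; the rule aside, 7.5 kcal/mol separates the value at B3LYP-D3(BJ)/def2-SVP from the value at B3LYP-D3(BJ)/def2-TZVP.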